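Take the reactant as drawn, `C[C@@:6]1(c2ccc([N+](=O)[O-])cc2)[CH:1]=[CH:7][O:8]1`, and read off what is attached where. C6 carries a methyl group and a para-nitrophenyl group, and it is bonded as well to C1 and to the ring oxygen O8. That makes four different neighbours and no hydrogen, and the drawing gives C6 a defined configuration. The benzene ring is joined directly to C6, with the nitro group para to that link. C1, next to C6, carries one hydrogen and no other substituent. C7 likewise carries one hydrogen, and it is bonded to O8 on its other side. O8 has no substituent at all: it simply bridges C6 and C7. The ring in this molecule has four members, three carbons and one oxygen, and it holds one carbon-carbon double bond, the one between C1 and C7.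

The whole change as drawn is `C[C@@:6]1(c2ccc([N+](=O)[O-])cc2)[CH:1]=[CH:7][O:8]1>>C/[C:6](c1ccc([N+](=O)[O-])cc1)=[CH:1]/[CH:7]=[O:8]`. The step drawn here, read from left to right, is a four-electron ring opening of a 2H-oxete.

The product, `C/[C:6](=[CH:1]/[CH:7]=[O:8])c1ccc([N+](=O)[O-])cc1`, is an open-chain aldehyde with a carbon-carbon double bond next to its carbonyl. Going from one structure to the other, O8-C6 breaks, and that is the one bond lost; the ring is gone with it. No bond forms between atoms that were unconnected in the reactant. The remaining three changes are changes of order along the same chain of atoms. O8-C7 rises to a double bond, and this is the carbonyl of the aldehyde. C7-C1 drops to a single bond. C1-C6 rises to a double bond. Read along the chain in the product, the atoms run C6, C1, C7, O8, with double, single and double bonds between them. The methyl group and the para-nitrophenyl group stay on C6, so C6 ends as a carbon of the alkene, with three neighbours, and the stereocentre of the reactant is gone. C1 keeps its hydrogen and becomes the other alkene carbon. C7 keeps its hydrogen and becomes the aldehyde carbon. O8 ends as the carbonyl oxygen, bonded to C7 alone. The benzene ring with its nitro group is untouched in the drawing, and in the product it stands directly on the new double bond, which is joined in turn to the carbonyl.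

Energies are electronic, at B3LYP-D3(BJ)/def2-SVP in the gas phase, counted from the minimum at the reactant end of the path; how far a bond has come means the share made of its change in Wiberg bond order between the path's two ends. The step has a barrier of 22.4 kcal/mol and a reaction energy of -25.7 kcal/mol. The saddle point has O8-C6 at 2.06 Å (bond order 0.42). The breaking bond has come 57% of its way at the saddle point; the 209 steps of its class computed alike show a median of 48%, eight of ten between 45% and 57%: this step lies at the upper edge of that span. Of these steps the half with a reaction energy of -27.6 kcal/mol or under has its saddle points at a median of 48%, the other half at 50%: in this class the two halves do not part clearly; this step is of the less downhill half. Three classes computed alike, in the order of their median reaction energies, each with that median and with the median of how far the bonds have come at its saddle points: 65 steps of the kind a loss of carbon dioxide from a dioxazolone to an isocyanate (the Lossen type): -46.0 kcal/mol, 45%; this step's own class, 209 steps: -27.6 kcal/mol, 48%; 34 steps of the kind a [2+2] cycloreversion of a beta-lactam to an alkene and an isocyanate: +13.8 kcal/mol, 66%.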